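Two bonds have to be made in `CCC[C:6]#[N+:4][S-:9].COC(=O)[C:8]#[N:2]>>CCC[c:6]1[n:4][s:9][c:8](C(=O)OC)[n:2]1`: C6-N2 and S9-C8 form. Nothing breaks outright on this drawing. C6 and N4 are triply bonded on the left, and so are C8 and N2. The propyl chain stays on C6, and the ester group stays on C8. The product is a five-membered ring.

As drawn, from left to right, this step is a 1,3-dipolar cycloaddition of a nitrile sulfide to a cyano group.

What do you want to know next? How high is the saddle point between these two ends? And when somebody says "the barrier", which number do they mean, given that one saddle point can be quoted as several numbers, all of them correct?

Write this frame down before any number: the setting, unless another is named: electronic energy, ωB97M-V/def2-TZVP//B3LYP-D3(BJ)/def2-SVP, the gas phase, with a barrier measured from the separated molecules.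

How high, then? The calculation gives a 2.9 kcal/mol barrier in electronic energy above the separated molecules at ωB97M-V/def2-TZVP//B3LYP-D3(BJ)/def2-SVP in the gas phase.

Now go through the kinds of energy, one at a time. What happens when zero-point energy comes in? You get a 3.7 kcal/mol barrier in electronic energy with zero-point energy above the separated molecules at ωB97M-V/def2-TZVP//B3LYP-D3(BJ)/def2-SVP in the gas phase. Read as a shift, going from electronic energy to electronic energy with zero-point energy at B3LYP-D3(BJ)/def2-SVP in the gas phase moves the barrier, counted from the separated molecules, by 0.8 kcal/mol: the two values count as about the same.

And enthalpy? The climb comes out as a 3.4 kcal/mol barrier in enthalpy above the separated molecules at ωB97M-V/def2-TZVP//B3LYP-D3(BJ)/def2-SVP in the gas phase. Read as a shift, going from electronic energy to enthalpy at B3LYP-D3(BJ)/def2-SVP in the gas phase moves the barrier, counted from the separated molecules, by 0.5 kcal/mol: the two values count as about the same.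

Free energy is next, with every vibration still treated as harmonic. Here you find a 15.7 kcal/mol barrier in free energy (harmonic, 1 atm) above the separated molecules at ωB97M-V/def2-TZVP//B3LYP-D3(BJ)/def2-SVP in the gas phase. As a shift, going from electronic energy to free energy (harmonic, 1 atm) at B3LYP-D3(BJ)/def2-SVP in the gas phase raises the barrier, counted from the separated molecules, by 12.8 kcal/mol.

What about the soft vibrations? The treatment of low modes after Grimme places each vibration's entropy between that of a harmonic oscillator and that of a free rotor, the softer the vibration, the closer to the rotor, while zero-point energy and enthalpy stay harmonic. Handled that way, the saddle point stands at a 17.0 kcal/mol barrier in free energy (low modes after Grimme, 1 atm) above the separated molecules at ωB97M-V/def2-TZVP//B3LYP-D3(BJ)/def2-SVP in the gas phase.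

One choice remains, the standard state. With purely harmonic vibrations you now have a 13.8 kcal/mol barrier in free energy (harmonic, 1 M) above the separated molecules at ωB97M-V/def2-TZVP//B3LYP-D3(BJ)/def2-SVP in the gas phase. With the soft vibrations handled as just described, you arrive at a 15.1 kcal/mol barrier in free energy (low modes after Grimme, 1 M) above the separated molecules at ωB97M-V/def2-TZVP//B3LYP-D3(BJ)/def2-SVP in the gas phase.

And where does the step lead? The step has a reaction energy that comes to -47.3 kcal/mol in electronic energy between the minima at the two ends of the path at B3LYP-D3(BJ)/def2-SVP in the gas phase. The path also shows a reaction energy that comes to -53.3 kcal/mol in electronic energy between the minima at the two ends of the path at ωB97M-V/def2-TZVP//B3LYP-D3(BJ)/def2-SVP in the gas phase.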